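The first thought came from the drawing alone: `O/[CH:2]=[CH:1]\[CH3:4].CC1(N)[N:6]=[CH:3]1>>CC1(N)[NH:6][CH:3]1[CH:2](O)[CH:1]=[CH2:4]`. The forecaster thought of an ene reaction, one concerted shift through a single cyclic transition state. Partner A is `[CH3:4]/[CH:1]=[CH:2]\O`, which bears C1, C2, C4 and H4, and partner B is `CC1(N)[CH:3]=[N:6]1`, which bears C3 and N6. The drawing demands that C3-C2 forms and N6-H4 forms while C4-H4 breaks. C2-C1 drops to a single bond, C4-C1 rises to a double bond, and C3-N6 drops to a single bond. The hydroxyl group stands on C2, C3 bears one hydrogen, and the methyl and amino groups share the third ring atom of partner B.

The forecaster judged partner B to be a strongly activated enophile. It reasoned that turning the ring double bond into a single bond should make the step clearly exothermic. The forecaster thought C2 the less nucleophilic end of the enol and expected little electronic help from the hydroxyl group. It reasoned that C3 should be accessible because it carries only a hydrogen. It argued that the amino and methyl groups should make N6 more basic and should favour the transfer of H4. Bending H4 toward N6 should carry a cost of its own. The forecaster expected a barrier somewhat below that of an unactivated alkene, with a reactive partner B set against a modestly nucleophilic partner A. It pictured H4 roughly midway between C4 and N6 and assumed that C3-C2 would still be a long partial bond. The forecaster reasoned that so exothermic a step should avoid a late transition state. It concluded that bonds formed to comparable degrees would make the transition state central.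

The calculation takes up the geometry next. The optimised structure has a single imaginary frequency of 1284i cm-1. Along the reaction coordinate, the path runs in one stage. Which atoms carry the motion of that mode? N6-H4 makes up 52% of the stretching of the three forming and breaking bonds in the imaginary mode, and C4-H4 makes up 46% of the stretching of the three forming and breaking bonds in the imaginary mode. C3-C2 makes up 1% of the stretching of the three forming and breaking bonds in the imaginary mode.

Now the new carbon-carbon bond. For this bond the calculation has C3-C2 at 1.54 Å at the product end of the path and C3-C2 at 2.09 Å at the transition state. The forecast of 2.18 Å for C3-C2 was 0.09 Å too long, which counts as a hit. The nitrogen side of the moving hydrogen comes next, with N6-H4 at 1.02 Å at the product end of the path and N6-H4 at 1.38 Å at the transition state. The forecast of 1.35 Å for N6-H4 was 0.03 Å too short, which counts as a hit. On the carbon side of the same hydrogen, the computed structures give C4-H4 at 1.11 Å at the reactant end of the path and C4-H4 at 1.33 Å at the transition state.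

Lengths alone leave open how far each bond has travelled. By bond order is meant the Wiberg bond order in the IAO basis, at B3LYP-D3(BJ)/def2-SVP. The three bonds that form or break carry a bond order of 0.43 for C3-C2 at the transition state, a bond order of 0.41 for N6-H4 and a bond order of 0.49 for C4-H4. The other three bonds of the reacting atoms show a bond order of 1.35 for C2-C1, a bond order of 1.35 for C4-C1 and a bond order of 1.33 for C3-N6. C3-C2 has made 45% of its change in bond order, and N6-H4 has made 46% of its change in bond order. C4-H4 has made 48% of its change in bond order. N6-H4 and C3-C2 are about equally far along at the transition state. On average the three forming and breaking bonds stand at 46% of their change in bond order at the transition state. The blind forecast that the transition state would be central holds: the saddle point is central.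

The energies remain. Energies are given in electronic energy at M06-2X/def2-TZVP//B3LYP-D3(BJ)/def2-SVP in the gas phase, unless something else is named, and a barrier is counted from the complex of the two partners. The step as a whole carries a reaction energy in electronic energy between the minima at the two ends of the path at M06-2X/def2-TZVP//B3LYP-D3(BJ)/def2-SVP in the gas phase that comes to -20.5 kcal/mol. Between the frontier orbitals of the two partners, the gap from the HOMO of partner B to the LUMO of partner A at B3LYP-D3(BJ)/def2-SVP, 7.1 eV, is larger than the gap from the HOMO of partner A to the LUMO of partner B at B3LYP-D3(BJ)/def2-SVP, 5.6 eV. On the cost of reshaping each partner, the electronic distortion energy of partner B at B3LYP-D3(BJ)/def2-SVP in the gas phase, 20.8 kcal/mol, is smaller than that of partner A, 34.7 kcal/mol. The 34.7 kcal/mol of electronic energy to distort partner A, the 20.8 kcal/mol of electronic energy to distort partner B and the electronic interaction energy of -38.6 kcal/mol between them add up to the barrier of 16.9 kcal/mol in electronic energy above the separated molecules at B3LYP-D3(BJ)/def2-SVP in the gas phase. For the climb from the complex, the calculation arrives at a 36.2 kcal/mol barrier in electronic energy above the complex of the two partners at M06-2X/def2-TZVP//B3LYP-D3(BJ)/def2-SVP in the gas phase. The blind forecast of 28.0 kcal/mol for the barrier in electronic energy above the complex of the two partners at M06-2X/def2-TZVP//B3LYP-D3(BJ)/def2-SVP in the gas phase was 8.2 kcal/mol too low.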